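`C=CC[N+:5](=[CH2:2])[O-:1].C[C:8]#[C:6]CO`

Two bonds have to be made, C2-C6 and O1-C8, in the reaction `C=CC[N+:5](=[CH2:2])[O-:1].C[C:8]#[C:6]CO>>C=CC[N:5]1[CH2:2][C:6](CO)=[C:8](C)[O:1]1`. The step drawn here, read from left to right, is a 1,3-dipolar cycloaddition of a nitrone to an alkyne. The left side holds two separate molecules. The nitrone `C=CC[N+:5](=[CH2:2])[O-:1]` carries a formal positive charge on N5 and a formal negative charge on O1; N5 is bonded to O1, to the methylene carbon C2 and to an allyl group. The alkyne `C[C:8]#[C:6]CO` has a substituent at each end of its triple bond: C8 bears a methyl group and C6 a hydroxymethyl group. The right side holds one neutral molecule, `C=CC[N:5]1[CH2:2][C:6](CO)=[C:8](C)[O:1]1`, whose five-membered ring is made up of O1, N5, C2, C6 and C8. The new bond C2-C6 joins the methylene carbon of the nitrone to the alkyne carbon with the hydroxymethyl group, and the new bond O1-C8 joins the nitrone oxygen to the alkyne carbon with the methyl group. No bond between labelled atoms is drawn as broken outright. C2-N5 drops to a single bond, and C6-C8, triple in the alkyne, is a double bond in the product. Each reaction energy is taken between the separate, relaxed molecules of the two sides; the two levels differ in how the energy is computed, not in the structures: the geometries are those of B3LYP-D3(BJ)/def2-SVP; electronic energies in the gas phase are used throughout. For this step the calculation gives a reaction energy of -52.0 kcal/mol at B3LYP-D3(BJ)/def2-SVP and of -44.4 kcal/mol at B3LYP-D3(BJ)/def2-TZVP, a shift of +7.6 kcal/mol. Within the class, over 416 counted steps, the shift has its median at +7.6 kcal/mol; +6.4 kcal/mol to +8.9 kcal/mol holds eight of ten; this step, one of those counted, lies inside that span. For a further step of this class, the estimate of the reaction energy at B3LYP-D3(BJ)/def2-TZVP is the value at B3LYP-D3(BJ)/def2-SVP plus 7.6 kcal/mol, allowing 1.3 kcal/mol, as far as that span reaches from the median; the margin is on the shift between the two levels alone, not on how accurate either level is. Worked on this step, -52.0 kcal/mol plus 7.6 kcal/mol makes -44.4 kcal/mol: the value at B3LYP-D3(BJ)/def2-TZVP, to the tenth.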